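`COC[C:8]#[CH:7].C[S:4][OH:2]`

Two bonds have to be made, C7-H2 and C8-S4, and one has to be broken, O2-H2, in `COC[C:8]#[CH:7].C[S:4][OH:2]>>COC[C:8](=[CH2:7])[S@@:4](C)=[O:2]`. As drawn, from left to right, this step is a syn addition of a sulfenic acid to an alkyne over five centres, giving the vinyl sulfoxide. The alkyne `COC[C:8]#[CH:7]` is terminal: C7 carries one hydrogen, and C8 carries a methoxymethyl group. Its partner `C[S:4][OH:2]` is a sulfenic acid, in which the sulfur S4 bears a methyl group and the oxygen O2, and O2 bears H2. H2 passes from O2 to C7, and S4 attaches to C8, the carbon with the methoxymethyl group. The triple bond between C7 and C8 is drawn double in the product `[CH2:7]=[C:8](COC)[S@@:4](C)=[O:2]`. There C7 is a methylene end, and S4 is a stereocentre with a double bond to its oxygen, which has lost its hydrogen. The geometries come from B3LYP-D3(BJ)/def2-SVP; the barriers, electronic energies in the gas phase, count from the separated molecules. +1.4 kcal/mol: by so much this step's barrier moves from B3LYP-D3(BJ)/def2-SVP, 6.1 kcal/mol, to B3LYP-D3(BJ)/def2-TZVP, 7.5 kcal/mol. Computed alike, 338 steps of its class show a median move of +1.7 kcal/mol; the middle eight tenths reach from +1.2 kcal/mol to +2.8 kcal/mol: this step lies inside that span. For a next step computed alike expect the barrier at B3LYP-D3(BJ)/def2-TZVP within 1.1 kcal/mol of its barrier at B3LYP-D3(BJ)/def2-SVP plus the class's median: in eight of ten cases or more a counted step stayed within the allowance. Left as it stands, this step's 6.1 kcal/mol at B3LYP-D3(BJ)/def2-SVP lies 1.4 kcal/mol from its barrier at B3LYP-D3(BJ)/def2-TZVP; the median puts the sum at 7.8 kcal/mol, a distance of 0.3 kcal/mol: within the allowance. This step is one of the 338 steps counted.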